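Student: How close can somebody come to this rearrangement's transition state from the drawings alone, and where does such an estimate drift from the calculation?

A good question to work through slowly. Begin with what the forecaster could see. It had the reactant `c1coc(/[CH:9]=[CH:8]/[O:4][CH2:6][CH:1]=[CH2:3])c1` and the product `c1coc([C@@H:9]([CH2:3][CH:1]=[CH2:6])[CH:8]=[O:4])c1`, the list of bonds that change, the boat shape that was asked about, and the level and medium of the calculation. It saw no energy, no length and no bond order.

From the drawings anyone can read the following. The atoms C9, C8, O4, C6, C1 and C3 lie in one chain, and the furan ring sits on C9. In the product C9 carries the allyl group through C3, so C9-C3 forms. The ether link to the allyl group is gone, so O4-C6 breaks. C8-O4 rises to a double bond, which gives the aldehyde, and C6-C1 rises to a double bond, which gives the terminal alkene. C9-C8 drops to a single bond, and C1-C3 drops to a single bond as well. At the transition state the reacting atoms form a ring of six atoms, in the boat shape.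

Now the reasoning. The forecaster thought that the furyl group would lower the energy of the reactant through conjugation with the enol ether double bond. It reasoned that the same group could also stabilise developing character at C9 at the saddle point. The forecaster judged that these two effects would roughly cancel, so the barrier should stay near that of the unsubstituted parent ether. The forecaster argued that the boat would eclipse the two allylic fragments, and it expected this to put the barrier above that of a chair. For the geometry, the forecaster expected the breaking of the carbon-oxygen bond to run ahead of the making of the carbon-carbon bond. It therefore expected a long forming bond, which it thought the furyl group would lengthen a little further. The breaking bond should, in the forecaster's view, be only moderately stretched. Judged by the overall reorganisation of the bonds, the forecaster expected a transition state roughly midway between the two sides.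

Then the calculation, starting with the geometry. The optimised saddle point has a single imaginary frequency of 338i cm-1. In the product the new bond is an ordinary single bond, C9-C3 at 1.54 Å at the product end of the path. The saddle point shows C9-C3 at 2.51 Å at the transition state. On that distance, the forecast of 2.35 Å for C9-C3 is 0.16 Å shorter than the calculated value.

The ether bond starts as O4-C6 at 1.42 Å at the reactant end of the path. Where the energy peaks, the structure has O4-C6 at 2.05 Å at the transition state. The forecast of 1.95 Å for O4-C6 is 0.10 Å shorter than the calculated value and counts as a hit.

Lengths tell only part of how far a bond has come, and bond orders tell the rest. A word on definitions: bond orders are Wiberg bond orders in the IAO basis and charges are IAO charges, at B3LYP-D3(BJ)/def2-SVP. For the new bond, C9-C3 has covered 24% of the way to its product bond order at the transition state. For the ether bond, O4-C6 has covered 65% of the way to its product bond order. The four bonds that only shift their order can be read beside these. On the oxygen side the calculation finds a bond order of 1.47 for C8-O4 and a bond order of 1.40 for C9-C8. On the allyl side it has a bond order of 1.42 for C6-C1 and a bond order of 1.56 for C1-C3. Over both bonds, the two forming and breaking bonds have made 44% of their change in bond order on average. As to where on the path the saddle point stands, the blind forecast that the transition state would be central holds: the transition state is central.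

What remains is the height of the climb. Before any energy, the convention: the level is ωB97M-V/def2-TZVP//B3LYP-D3(BJ)/def2-SVP in the gas phase and the energies are given in electronic energy, unless something else is named; a barrier is counted from the reactant at its lowest located minimum. The overall change comes out as a reaction energy of -13.9 kcal/mol in electronic energy between the separate, relaxed molecules of the two sides at ωB97M-V/def2-TZVP//B3LYP-D3(BJ)/def2-SVP in the gas phase. For the boat path the computed result is a barrier in electronic energy above the reactant at its lowest located minimum at ωB97M-V/def2-TZVP//B3LYP-D3(BJ)/def2-SVP in the gas phase that comes to 37.3 kcal/mol. Regarding this height, the blind forecast of 33.0 kcal/mol for the barrier in electronic energy above the reactant at its lowest located minimum at ωB97M-V/def2-TZVP//B3LYP-D3(BJ)/def2-SVP in the gas phase lies 4.3 kcal/mol under the calculated value.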